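What the forecaster could see was the two drawn molecules, the list of bonds that change, and the method to be used. What it could not see was any energy, any length or any bond order from the calculation itself.

The drawings are quickly read. One molecule is `[BH3-:3][NH3+:1]`, a boron and a nitrogen joined to each other, each carrying three hydrogens, with a formal negative charge on boron and a formal positive charge on nitrogen. The other is `[O:9]=[CH:7]C1OCCO1`, an aldehyde group hanging on a five-membered ring that holds two oxygens. For naming, partner A is `[BH3-:3][NH3+:1]`, which bears N1, B3, H3 and H1, and partner B is `[O:9]=[CH:7]C1OCCO1`, which bears C7 and O9. In the step, H3-C7 forms and H1-O9 forms, while B3-H3 breaks and H1-N1 breaks. The products as drawn are `BN` and the alcohol `OCC1OCCO1`.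

From these structures the forecaster reasoned that the two ring oxygens next to C7 should make that carbon a somewhat readier taker of H3. It thought that the size of the ring beside the reacting carbon would work the other way, so that the two effects should cancel. The forecaster argued that B3-H3 would have to be stretched a good deal, and it judged that bond to be tough to pull apart, so it expected a barrier to suit. On geometry, the forecaster pictured the move of H3 from boron to carbon as the event that would be further on at the saddle point. It expected H1-N1 to be only slightly extended there, since the forecaster thought that H1 would finish its move to O9 late. With one breaking bond guessed to be about midway and the other guessed to be just starting, the forecaster concluded that the transition state would be central.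

Now to the calculation, geometry before energy. The B3-H3 bond starts with a B3-H3 distance of 1.23 Å at the reactant end of the path, and the optimised saddle point has a B3-H3 distance of 1.37 Å at the transition state. On that stretch, the forecast of 1.40 Å for B3-H3 is 0.03 Å longer than the calculated value and counts as a hit. The carbon that receives this hydrogen stands at an H3-C7 distance of 1.39 Å, against an H3-C7 distance of 1.11 Å at the product end of the path.

The other hydrogen is next. On the nitrogen side the starting complex has an H1-N1 distance of 1.02 Å at the reactant end of the path, and the saddle point has an H1-N1 distance of 1.13 Å at the transition state. The forecast of 1.15 Å for H1-N1 is 0.02 Å longer than the calculated value and counts as a hit. Toward the oxygen the computed structure shows an H1-O9 distance of 1.40 Å, to be set beside an H1-O9 distance of 0.97 Å at the product end of the path. The vibration that carries the system over the top is a single imaginary frequency of 653i cm-1.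

How high is the climb? A word on bookkeeping is needed here: barriers are counted from the complex of the two partners; unless something else is named they are given in electronic energy, in the gas phase, at ωB97M-V/def2-TZVP//B3LYP-D3(BJ)/def2-SVP. Pulling the two molecules into their saddle-point shapes has a price on each side, and the electronic distortion energy of partner B at B3LYP-D3(BJ)/def2-SVP in the gas phase, 15.1 kcal/mol, is smaller than that of partner A, 17.5 kcal/mol. What they get back from each other is an electronic interaction energy of -39.9 kcal/mol between the two distorted partners at the transition state at B3LYP-D3(BJ)/def2-SVP in the gas phase. The climb itself comes out as a barrier in electronic energy above the complex of the two partners at ωB97M-V/def2-TZVP//B3LYP-D3(BJ)/def2-SVP in the gas phase that comes to 11.3 kcal/mol. As to the height, the blind forecast of 22.0 kcal/mol for the barrier in electronic energy above the complex of the two partners at ωB97M-V/def2-TZVP//B3LYP-D3(BJ)/def2-SVP in the gas phase lies 10.7 kcal/mol over the calculated value. Between the two ends the calculation finds a reaction energy in electronic energy between the minima at the two ends of the path at ωB97M-V/def2-TZVP//B3LYP-D3(BJ)/def2-SVP in the gas phase that comes to -23.5 kcal/mol.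

There remains the question of where along the way the saddle point lies, and lengths alone are a rough guide to that. Bond orders serve here: by bond order is meant the Wiberg bond order in the IAO basis, by charge the IAO charge, at B3LYP-D3(BJ)/def2-SVP. For the hydrogen leaving boron, B3-H3 has covered 46% of the way to its product bond order at the transition state, and H3-C7 has covered 43% of the way to its product bond order. For the hydrogen leaving nitrogen, H1-N1 has covered 32% of the way to its product bond order, and H1-O9 has covered 32% of the way to its product bond order. Over all of them, on average the four forming and breaking bonds stand at 38% of their change in bond order. Regarding the place of the transition state, the blind forecast that the transition state would be central does not hold: the saddle point is early.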